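Look at the reaction as you would draw it on the board: `C[N+:2](=[CH2:3])[N-:9]C(=O)C(F)(F)F.c1cc(C[C:8]#[CH:7])co1>>C[N:2]1[CH2:3][C:8](Cc2ccoc2)=[CH:7][N:9]1C(=O)C(F)(F)F`. You can read the groups straight off. N9 carries a trifluoroacetyl group, N2 carries a methyl group, C3 is a methylene end, and C7 is the terminal alkyne carbon. C8 bears a methylene, and on that methylene sits the 3-furyl ring. What changes in the other member? You swap the ring for a trifluoromethyl group, and the alkyne becomes `[CH:7]#[C:8]CC(F)(F)F`. The change therefore sits one atom away from C8, an atom that gains a bond. The new bonds are C3-C8 and N9-C7. The product `CN1CC(Cc2ccoc2)=CN1C(=O)C(F)(F)F` holds a five-membered ring.

What would you expect from these structures alone? The forecaster reasoned that the trifluoroacetyl group would make the dipole electron-poor. It expected the filled orbital of the alkyne to feed the empty orbital of the dipole. A trifluoromethyl group should pull electron density out of the alkyne through the methylene, and that should raise the barrier. The 3-furyl ring should leave the alkyne comparatively electron-rich, and the barrier should then stay lower. The forecaster expected the methylene spacer to damp the effect, and it guessed a gap with the 3-furyl member on the lower side.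

Now the energies, and how to read them: unless the sentence names something else, read every energy as electronic energy at ωB97M-V/def2-TZVP on geometries from B3LYP-D3(BJ)/def2-SVP in the gas phase and every barrier as measured from the separated molecules. The blind forecast that the 3-furyl member would have the lower barrier holds: the barrier in electronic energy above the separated molecules at ωB97M-V/def2-TZVP//B3LYP-D3(BJ)/def2-SVP in the gas phase for the 3-furyl member, 11.3 kcal/mol, is lower than that for the trifluoromethyl member, 12.5 kcal/mol. As for the size of the gap, the blind forecast of 2.0 kcal/mol for the gap by which the 3-furyl member would lie below the other, both barriers taken in electronic energy above the separated molecules at ωB97M-V/def2-TZVP//B3LYP-D3(BJ)/def2-SVP in the gas phase, came out 0.8 kcal/mol too large, which counts as a hit. In the calculation, the barrier in electronic energy above the separated molecules at ωB97M-V/def2-TZVP//B3LYP-D3(BJ)/def2-SVP in the gas phase of the 3-furyl member lies 1.2 kcal/mol below that of the trifluoromethyl member.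

Now open up the two transition states. The changed group hangs one atom from C8. What does C3-C8 look like? C3-C8 at the transition state of the 3-furyl member, 2.18 Å, is shorter than that bond at the transition state of the trifluoromethyl member, 2.23 Å. And the other new bond? N9-C7 at the transition state of the trifluoromethyl member, 2.27 Å, is shorter than that bond at the transition state of the 3-furyl member, 2.31 Å.

For what comes next, you need one definition: by bond order is meant the Wiberg bond order in the IAO basis, by charge the IAO charge, at B3LYP-D3(BJ)/def2-SVP. Where on the path do the two saddle points stand? The transition state is early in both members. Turn to the alkyne carbons. The 3-furyl member has C8 with a charge of -0.08 e at the transition state of the 3-furyl member and C7 with a charge of -0.16 e. The trifluoromethyl member has C8 with a charge of -0.10 e at the transition state of the trifluoromethyl member and C7 with a charge of -0.14 e. At the other two reacting atoms, the two members are about the same in the charge on C3 and the charge on N9, all at the transition state.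

Where does the step end? The reaction energy in electronic energy between the separate, relaxed molecules of the two sides at ωB97M-V/def2-TZVP//B3LYP-D3(BJ)/def2-SVP in the gas phase for the trifluoromethyl member, -59.6 kcal/mol, and that for the 3-furyl member, -59.9 kcal/mol, are about the same. Finally, you can compare the barriers at the level that built the geometries: the barrier in electronic energy above the separated molecules at B3LYP-D3(BJ)/def2-SVP in the gas phase for the trifluoromethyl member, 5.6 kcal/mol, and that for the 3-furyl member, 5.1 kcal/mol, are about the same.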